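`COc1ccccc1[C:3]1=[CH:5][CH:1]=[CH:4][C@@H:8]1[SiH3:6]`

Si6-C3 forms and Si6-C8 breaks in the step `COc1ccccc1[C:3]1=[CH:5][CH:1]=[CH:4][C@@H:8]1[SiH3:6]>>COc1ccccc1[C@@:3]1([SiH3:6])[CH:5]=[CH:1][CH:4]=[CH:8]1`. As drawn, from left to right, this step is a [1,5]-sigmatropic shift of a silyl group around a cyclopentadiene ring.

Start with the reactant. It has a five-membered ring of carbons, running C3, C5, C1, C4, C8 and back to C3, with double bonds between C3 and C5 and between C1 and C4. C8 is the one saturated ring carbon. It carries the silyl group and one hydrogen, and it is bonded to C3 and C4. C3 is a doubly bonded ring carbon, and it carries a phenyl ring. That phenyl ring has a methoxy group on the carbon next to the one bonded to C3. So the methoxy group is on the aryl substituent, and the aryl group itself is on the carbon that receives silicon. C5, C1 and C4 carry one hydrogen each.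

C3 and C8 are directly bonded, so silicon goes from one ring carbon to the adjacent ring carbon. Si6 keeps its three hydrogens throughout.

The double bonds have to move as well, and four ring bonds are involved. C3-C5 drops to a single bond. C1-C4 drops to a single bond. C8-C4 rises to a double bond. C5-C1 rises to a double bond.

Now the product. It is again a cyclopentadiene ring, this time with double bonds between C5 and C1 and between C4 and C8. C3 has become the saturated ring carbon, and it holds both the silyl group and the methoxy-bearing phenyl ring. C8 keeps its hydrogen and is now a doubly bonded ring carbon. Reactant and product are isomers, with every atom of one present in the other.

The two ends differ at the carbon bearing silicon: in the reactant that carbon also bears a hydrogen, and in the product it also bears the aryl group.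

At B3LYP-D3(BJ)/def2-SVP in the gas phase: electronic energies, counted from the minimum at the reactant end of the path; a bond's progress is the share made of its change in Wiberg bond order between the path's two ends. The step has a barrier of 13.8 kcal/mol and a reaction energy of +7.6 kcal/mol. At the saddle point Si6-C3 measures 2.15 Å (bond order 0.44) and Si6-C8 measures 2.21 Å (bond order 0.37). At the saddle point the two forming and breaking bonds have come 57% of their way on the mean; its class, 152 steps computed alike, has a median of 51%, with eight of ten from 49% to 54%: this step lies over the upper end of that span. These steps split at their median reaction energy, +1.4 kcal/mol: the half with the lower reaction energies has its saddle points at a median of 50%, the other half at 52%: in this class the bonds have come less far at the saddle points of the steps with the lower reaction energies; this step is of the half with the higher reaction energies. Three classes computed alike, in the order of their median reaction energies, each with that median and with the median of how far the bonds have come at its saddle points: 118 steps of the kind a 1,3-dipolar cycloaddition of a nitrile oxide to an alkyne: -76.2 kcal/mol, 18%; 53 steps of the kind a [2+2] cycloaddition of a ketene with an alkene to a cyclobutanone: -28.4 kcal/mol, 41%; this step's own class, 152 steps: +1.4 kcal/mol, 51%. Eight of ten or more of the steps of this step's class keep within 3 points of its median; allow for as much on a next step of the class; less far the lower that next step's reaction energy.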